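In `CC[C@@H]1[C@@H](C)[C@:2]2(C)[N:5]=[CH:6][C@H:7]1[N:4]=[N:3]2` the bridgehead C2 carries a methyl group and the bridgehead C7 carries a hydrogen atom. C2 is also bonded to N3, to N5 and to a ring carbon that bears a methyl group. C7 is also bonded to N4, to C6 and to a ring carbon that bears an ethyl group. Three bridges of two atoms each join the two bridgeheads: the doubly bonded nitrogen pair N3 and N4, the doubly bonded pair N5 and C6, and the two saturated ring carbons. Every ring of this bicyclic skeleton has six members.

The reaction is `CC[C@@H]1[C@@H](C)[C@:2]2(C)[N:5]=[CH:6][C@H:7]1[N:4]=[N:3]2>>CC[C@@H]1[C@@H](C)[C:2](C)=[N:5][CH:6]=[CH:7]1.[N:4]#[N:3]`. Two bonds break, C2-N3 and N4-C7, and no new bond appears between atoms that were apart. N3-N4 rises to a triple bond, and this pair leaves as `N#N`. In the remaining skeleton C2-N5 rises to a double bond, C7-C6 rises to a double bond, and C6-N5 drops to a single bond. The organic product `CC[C@H]1C=CN=C(C)[C@@H]1C` keeps one ring of six members.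

All four members undergo this same change, and the atoms carry the same labels throughout. Each of C2, N3, N4, N5, C6 and C7 has the same bonded neighbours in every member, and the methyl groups on C2 and on its ring neighbour also recur. One position varies: the ring carbon bonded to C7 bears the ethyl group in the structure above, a methyl group in `C[C@@H]1[C@@H](C)[C@]2(C)N=C[C@H]1N=N2`, a methylthio group in `CS[C@@H]1[C@@H]2C=N[C@@](C)(N=N2)[C@H]1C` and a trifluoromethyl group in `C[C@@H]1[C@@H](C(F)(F)F)[C@H]2C=N[C@]1(C)N=N2`. The varied group therefore stands on a neighbour of a bridgehead that loses a bond to nitrogen, and it is attached to no reacting atom directly.

The drawn structures allow two groupings. By the atom that joins the group to the ring, the ethyl, methyl and trifluoromethyl groups attach through carbon, and the methylthio group attaches through sulfur. By the elements in the group, the ethyl and methyl groups hold carbon and hydrogen alone and differ by one methylene unit, whereas the methylthio and trifluoromethyl groups each contain a heteroatom: one sulfur atom in the former, three fluorine atoms in the latter.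

Several questions are open at this point. How high is the barrier to losing the nitrogen molecule, and how does it vary over the four groups? Does the energy of the whole reaction vary from member to member as well? At the transition state, how far have the two breaking bonds come, and does the group next to C7 set one of them apart? Where does the charge stand on the two bridgeheads?

Barriers are counted from the reactant at its lowest located minimum; unless something else is named they are given in electronic energy, in the gas phase, at ωB97M-V/def2-TZVP//B3LYP-D3(BJ)/def2-SVP. The pair of members with carbon and hydrogen alone in the group comes up for comparison at the outset: the barrier in electronic energy above the reactant at its lowest located minimum at ωB97M-V/def2-TZVP//B3LYP-D3(BJ)/def2-SVP in the gas phase for the ethyl member, 10.9 kcal/mol, and that for the methyl member, 10.6 kcal/mol, are about the same. The pair with a heteroatom in the group makes the second comparison: the barrier in electronic energy above the reactant at its lowest located minimum at ωB97M-V/def2-TZVP//B3LYP-D3(BJ)/def2-SVP in the gas phase for the methylthio member, 9.7 kcal/mol, and that for the trifluoromethyl member, 10.1 kcal/mol, are about the same. Over all four groups the calculation leaves a range of 1.2 kcal/mol between the lowest and the highest value of the barrier in electronic energy above the reactant at its lowest located minimum at ωB97M-V/def2-TZVP//B3LYP-D3(BJ)/def2-SVP in the gas phase in the series.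

Now the reaction energy, the quantity that compares the bicyclic reactant with the two separated products. The ethyl member comes with a reaction energy of -34.1 kcal/mol in electronic energy between the separate, relaxed molecules of the two sides at ωB97M-V/def2-TZVP//B3LYP-D3(BJ)/def2-SVP in the gas phase for the ethyl member. Its neighbour in the first grouping has a reaction energy of -34.5 kcal/mol in electronic energy between the separate, relaxed molecules of the two sides at ωB97M-V/def2-TZVP//B3LYP-D3(BJ)/def2-SVP in the gas phase for the methyl member. Sulfur attached to the ring goes with a reaction energy of -35.2 kcal/mol in electronic energy between the separate, relaxed molecules of the two sides at ωB97M-V/def2-TZVP//B3LYP-D3(BJ)/def2-SVP in the gas phase for the methylthio member. Three fluorine atoms in the group go with a reaction energy of -35.3 kcal/mol in electronic energy between the separate, relaxed molecules of the two sides at ωB97M-V/def2-TZVP//B3LYP-D3(BJ)/def2-SVP in the gas phase for the trifluoromethyl member.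

The transition state itself is the next thing to examine, beginning with the two carbon-nitrogen bonds that break. Bond orders are Wiberg bond orders in the IAO basis and charges are IAO charges, at B3LYP-D3(BJ)/def2-SVP. As for its place on the path, the transition state is early in all four members. Within the ethyl structure, C2-N3 has made 38% of its change in bond order at the transition state of the ethyl member, while N4-C7 has made 39% of its change in bond order. Turning to the methyl group, C2-N3 has made 38% of its change in bond order at the transition state of the methyl member, while N4-C7 has made 39% of its change in bond order. With sulfur on the ring, C2-N3 has made 35% of its change in bond order at the transition state of the methylthio member, while N4-C7 has made 38% of its change in bond order. With fluorine in the group, C2-N3 has made 37% of its change in bond order at the transition state of the trifluoromethyl member, while N4-C7 has made 39% of its change in bond order. The two heteroatom groups deserve a separate look at the balance between the breaking bonds: N4-C7 and C2-N3 are about equally far along at the transition state of the methylthio member, and N4-C7 and C2-N3 are about equally far along at the transition state of the trifluoromethyl member.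

The last quantity is the charge on the two bridgeheads, each of which is losing a bond to nitrogen, one of them beside the varied group. The ethyl structure carries a charge of 0.19 e on C2 at the transition state of the ethyl member and a charge of -0.11 e on C7. The methyl structure carries a charge of 0.19 e on C2 at the transition state of the methyl member and a charge of -0.11 e on C7. In the sulfur-bearing structure the calculation places a charge of 0.19 e on C2 at the transition state of the methylthio member and a charge of -0.11 e on C7. The fluorine-bearing structure carries a charge of 0.20 e on C2 at the transition state of the trifluoromethyl member and a charge of -0.12 e on C7.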